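How high is the barrier when two joined rings turn through the plane, and which of our two molecules climbs further? We begin on the left of the board with `COC(=O)c1n[n:7](C(N)=[O:8])[c:6](-[c:1]2[o:4]c3ccc(Cl)cc3[c:5]2[CH3:3])[cH:2]1`, molecule A: a five-membered ring holding O4, fused to a benzene ring with a chlorine, joins at C1-C6 a five-membered ring with two neighbouring nitrogens, one of them N7. On the right we draw `C[C@@H]1COC2(CCN(c3n[c:16]([CH3:17])[c:15](-[c:10]4[c:11](Cl)c(Cl)cc[cH:14]4)[n:13]c3CO)CC2)[C@@H]1N`, molecule B: a six-membered ring with two nitrogens, one of them N13, joins at C15-C10 a benzene ring with two chlorines. Each shows a biaryl-type turn through the plane. Before we read anything further from the board, we note where every value in this discussion comes from. Both geometries and energies were computed with a neural network potential named OrbMol v2. Now we look only at the atoms flanking each axis, four to a drawing, and write them beside the sketches. Around C1-C6 of molecule A, C5 bears a methyl group, O4 is bare, N7 bears an acyl carbon and C2 bears a hydrogen. Of the four atoms beside the axis of molecule B, C11 bears a chlorine, C14 bears a hydrogen, C16 bears a methyl group and N13 is bare. In each drawing the methyl group and the bare ring atom sit on one ring, and the opposite ring offers the remaining two flanks. At the moving part the two drawings part in ring size: both rings at the axis of molecule A are five-membered, both at the axis of molecule B six-membered. The molecules differ in more than the groups beside the axis. Away from the axis, molecule A holds a methyl ester on its nitrogen ring, and molecule B holds a spiro junction from a piperidine to an oxygen ring with an amine, plus a hydroxymethyl group on the ring with two nitrogens. The potential aims to copy ωB97M-V/def2-TZVPD. We walk the first drawing through the turn. The zero is the first minimum, in gas-phase electronic energy. The walk costs a 6.6 kcal/mol barrier for molecule A. Each barrier comes from one starting conformer only. We sketch the arrangement at the top of the climb. At the saddle point C5 of molecule A faces C2 and O4 faces N7. Before the turn the angle between the two ring planes of molecule A is about 65°, at the saddle point 13°, after the turn about 60°. At the saddle point the torsion C5-C1-C6-N7 of molecule A comes to 163°. We mark two contacts on the sketch. Where C5 of molecule A passes C2, H3···H2 closes to 2.25 Å at the saddle. Where O4 of molecule A passes N7, the nearest approach is O4···O8 at 2.64 Å. Two further readings concern the frame around the axis. The angle O4-C1-C6 of molecule A is 117° before the turn, 119° in the transition structure and 117° after the turn. C1-C6 of molecule A is 1.46 Å at all three points. Comparing the two ends of the walk, we add one line. The end minus the start of molecule A is 0.1 kcal/mol, too little to call one the lower. We repeat the walk on the second drawing, which gives a climb of 12.5 kcal/mol to the saddle point for molecule B. The sketch at the top changes its labels. Going through the plane brings C16 of molecule B past C14 and N13 past C11. At the saddle point the angle between the two ring planes of molecule B comes to 3°; it is about 70° before the turn and about 70° after the turn. Where C16 of molecule B passes C14, H17···H14 closes to 1.97 Å at the transition state. The end minus the start of molecule B comes to 0.5 kcal/mol, and the two count as level. Both climbs now stand on the board, and our search ends there. Each molecule has one computed saddle point here, and others may exist. We set the two numbers side by side. Molecule B has the higher barrier, 5.9 kcal/mol above that of molecule A.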